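`[CH:8]#[N+:6][NH-:4].CC[C:3](C1CC1)=[O:5]`

C8-O5 and N4-C3 are the bonds to make in `[CH:8]#[N+:6][NH-:4].CC[C:3](C1CC1)=[O:5]>>CC[C@:3]1(C2CC2)[NH:4][N:6]=[CH:8][O:5]1`, and the drawing has none to break. The step drawn here, read from left to right, is a 1,3-dipolar cycloaddition of a nitrile imine to a carbonyl group. The nitrile imine `[CH:8]#[N+:6][NH-:4]` is a chain of three heavy atoms: C8 carries one hydrogen and a triple bond to N6, N6 bears the formal positive charge, and N4 bears the formal negative charge and one hydrogen. The ketone `CC[C:3](=[O:5])C1CC1` has its carbonyl carbon C3 double-bonded to O5, and C3 carries an ethyl group and a cyclopropyl group. C8 takes the carbonyl oxygen O5, and N4 takes the carbonyl carbon C3. C8-N6 drops to a double bond. O5-C3 drops to a single bond. The product `CC[C@:3]1(C2CC2)[NH:4][N:6]=[CH:8][O:5]1` is a five-membered ring of C3, N4, N6, C8 and O5, with both formal charges gone. Its C3 holds four different groups, the ethyl group, the cyclopropyl group, N4 and O5, and is drawn as one configuration. One level serves throughout, B3LYP-D3(BJ)/def2-SVP, and the energies are electronic; as its zero a barrier has the separated molecules; nothing was optimised in a solvent model: the gas-phase geometries are kept, and the energy in such a model is computed on them as they are. The barrier of this step is 9.0 kcal/mol in the gas phase, 11.1 kcal/mol in a conductor-like polarizable continuum model of toluene; the shift with the change of medium is +2.1 kcal/mol. Among the steps counted for the class, 54 in all, eight of ten shifts lie from +1.0 kcal/mol to +2.1 kcal/mol, around a median of +1.6 kcal/mol; this step belongs to those counted and lies at the upper edge of that span. When a further step of the class is taken up, to get the barrier in the conductor-like model of toluene, add 1.6 kcal/mol to the one in the gas phase, the margin being 0.6 kcal/mol, the span's greatest distance from the median; the margin speaks of the shift alone and leaves open whether the continuum model is right. With this step's own numbers the rule reads 9.0 kcal/mol plus 1.6 kcal/mol, or 10.6 kcal/mol; in the conductor-like model of toluene the calculation finds 11.1 kcal/mol, and that leaves 0.5 kcal/mol, inside the margin; with nothing added the gap would be 2.1 kcal/mol.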